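Start with the reacting atoms in this drawing, and ask what is attached to each of them: `[N-:4]=[N+:6]=[O:7].COC(OC)[C:5]#[C:1]C>>COC(OC)[c:5]1[o:7][n:6][n:4][c:1]1C`.

The step drawn here, read from left to right, is a 1,3-dipolar cycloaddition of nitrous oxide to an alkyne.

What do you see on the alkyne, `C[C:1]#[C:5]C(OC)OC`? C1 carries a methyl group, and C5 carries a dimethoxymethyl group: one carbon bearing a hydrogen and two methoxy groups. A triple bond joins C1 and C5. And what about nitrous oxide, `[N-:4]=[N+:6]=[O:7]`? It is a chain of three atoms, N4, N6 and O7, in that order. The end atom N4 has a negative formal charge, the middle atom N6 has a positive one, and O7 at the other end has none. Each end atom has N6 as its one neighbour.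

What stands on the product side? You find a single molecule, `COC(OC)[c:5]1[o:7][n:6][n:4][c:1]1C`, with a five-membered ring of O7, N6, N4, C1 and C5 and no formal charges. Which bonds are new? There are two: O7-C5 forms at the carbon with the dimethoxymethyl group, and N4-C1 forms at the carbon with the methyl group. Which bonds are gone? None, as drawn. O7-N6 drops to a single bond. C5-C1, triple on the reactant side, is a double bond of the ring.

By reaction energy is meant the difference between the separate, relaxed molecules of the two sides; the energies are electronic, in the gas phase; both levels are run on one set of geometries, from B3LYP-D3(BJ)/def2-SVP.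

From M06-2X/def2-TZVP to ωB97M-V/def2-TZVP this step's reaction energy goes from -41.7 kcal/mol to -45.1 kcal/mol: a shift of -3.4 kcal/mol.

Among the 119 steps counted for this class, the shift has its median at -3.3 kcal/mol; -3.9 kcal/mol to -3.0 kcal/mol holds eight of ten; among those counted, this step lies inside that span.

As to a further step of the class, the reaction energy at ωB97M-V/def2-TZVP is estimated as the one at M06-2X/def2-TZVP less 3.3 kcal/mol, allowing 0.6 kcal/mol, that span's farthest reach from its median; the margin is on the shift between the two levels alone, not on how accurate either level is.

On this step: -41.7 kcal/mol less 3.3 kcal/mol gives -45.0 kcal/mol; at ωB97M-V/def2-TZVP the calculation gives -45.1 kcal/mol, a gap of 0.1 kcal/mol, inside the margin; the rule aside, 3.4 kcal/mol separates the value at M06-2X/def2-TZVP from the value at ωB97M-V/def2-TZVP.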